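A: One look at the drawing: `C[C:5]1=[C:7](C#N)[CH2:3]S[CH2:4]1>>C[c:5]1[c:7](C#N)[cH:3]s[cH:4]1.[H][H]`. The forecaster thought of both hydrogens leaving as one molecule in a single concerted event.

B: What does the drawing give you to work with?

A: The ring holds five atoms, with sulfur between C3 and C4. C3 carries H3 and C4 carries H4. The ring double bond C7-C5 has a cyano group on C7 and a methyl group on C5.

B: And the class of the step?

A: The step drawn here, read from left to right, is a loss of dihydrogen from a five-membered ring (a 1,4-elimination across the ring).

B: Which bonds change as drawn?

A: H3-H4 forms, while H3-C3 and C4-H4 break. C3-C7 and C5-C4 each rise to a double bond, and C7-C5 drops to a single bond.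

B: What was the reasoning on the barrier?

A: The forecaster reasoned that two strong carbon-hydrogen bonds would have to stretch before the new bond grew strong. It argued that the ring would also have to flatten. The forecaster judged that the sulfur lone pairs would help. It concluded that these costs should set the height of the barrier.

B: And the geometry?

A: The forecaster expected C4-H4 to be stretched at the transition state. It pictured H3-H4 as already short yet still longer than in free hydrogen. The forecaster reasoned that the carbon-hydrogen bonds would be only partly broken and that the ring would be midway to planarity. It concluded that the transition state should be central.

B: Over to the calculation. How high is the climb?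

A: The setting, unless another is named: free energy (low modes after Grimme, 1 atm), ωB97M-V/def2-TZVP//B3LYP-D3(BJ)/def2-SVP, the gas phase, with a barrier measured from the minimum at the reactant end of the path. The calculation gives a barrier that comes to 60.0 kcal/mol above the minimum at the reactant end of the path, in free energy (low modes after Grimme, 1 atm) at ωB97M-V/def2-TZVP//B3LYP-D3(BJ)/def2-SVP in the gas phase. The blind forecast of 46.0 kcal/mol for the barrier in free energy (low modes after Grimme, 1 atm) above the minimum at the reactant end of the path at ωB97M-V/def2-TZVP//B3LYP-D3(BJ)/def2-SVP in the gas phase lies 14.0 kcal/mol under the calculated value.

B: And the two ends of the path?

A: Next comes a reaction energy of 7.1 kcal/mol between the minima at the two ends of the path, in free energy (low modes after Grimme, 1 atm) at ωB97M-V/def2-TZVP//B3LYP-D3(BJ)/def2-SVP in the gas phase.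

B: Now the stretched bonds. Where do they start?

A: The optimised reactant has H3-C3 measuring 1.10 Å at the reactant end of the path and C4-H4 measuring 1.10 Å. The transition state has C4-H4 measuring 1.56 Å at the transition state, and the forecast of 1.48 Å for C4-H4 is 0.08 Å shorter than the calculated value and counts as a hit.

B: The new bond?

A: Its value in the calculation is H3-H4 measuring 1.02 Å, and the forecast of 1.02 Å for H3-H4 is exactly the calculated value and counts as a hit. The departing molecule ends with H3-H4 measuring 0.76 Å at the product end of the path. Across the ring, H3-C3 at the transition state, 1.53 Å, and C4-H4, 1.56 Å, are about the same.

B: What about the bonding?

A: Charges are IAO charges and bond orders are Wiberg bond orders in the IAO basis, at B3LYP-D3(BJ)/def2-SVP. The transition state carries a bond order of 0.45 for H3-H4 at the transition state, a bond order of 0.45 for H3-C3 and a bond order of 0.43 for C4-H4. Inside the ring it has a bond order of 1.21 for C3-C7, a bond order of 1.27 for C5-C4 and a bond order of 1.48 for C7-C5.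

B: What happens on the two departing hydrogens?

A: The reactant end has a charge of 0.15 e on H3 at the reactant end of the path and a charge of 0.15 e on H4. The transition state has a charge of 0.01 e on H3 at the transition state and a charge of 0.02 e on H4.

B: How do the two carbon-hydrogen bonds compare along the way?

A: Along the path C4-H4 and H3-C3 change together, and at the transition state, C4-H4 and H3-C3 are about equally far along. The computed path has a synchronicity of 0.95 at the transition state. Along the path the bonds change in one stage.

B: Where does that leave the transition state?

A: H3-H4 has covered 45% of the way to its product bond order at the transition state. H3-C3 has covered 52% of the way to its product bond order, and C4-H4 has covered 54% of the way to its product bond order. The three forming and breaking bonds have made 50% of their change in bond order on average. The blind forecast that the transition state would be central holds: this is a central transition state.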